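Read from the drawing, `C=[CH:6][O:2][C:8](N)=[CH2:1]>>C=[CH:6][CH2:1][C:8](N)=[O:2]` has a vinyl group on O2 and, on the other side of that oxygen, C8, which carries an amino group and a double bond to the methylene carbon C1. The bonds that change in this step: a carbon-carbon bond forms, a carbon-oxygen bond breaks, a carbon-oxygen single bond becomes a double bond and a carbon-carbon double bond becomes a single bond; the members of its class, steps that start from one molecule, drawn from a public data set and recomputed here, share this pattern. Of a structure only the changing bonds, and which of them have an atom in common, decide on membership; 10 non-hydrogen atoms is the largest member's size.

The reactant, `C=[CH:6][O:2][C:8](=[CH2:1])N`, is an open-chain ether in which O2 joins two alkenyl units, and the carbon atoms of these units are linked to each other through that oxygen alone. In the vinyl unit, C6 bears one hydrogen and a double bond to an unlabelled terminal methylene carbon. In the other unit, C8 has three neighbours, O2, C1 and the amino nitrogen, and bears no hydrogen; the nitrogen bears two hydrogens, and C1 is a terminal carbon with two hydrogens. C6 is bound to O2 in the reactant and to C1 in the product, and C8 is the atom that links O2 and C1 in both structures. At the saddle point, the reacting atoms C6, O2, C8 and C1 form a ring of four atoms. The product, `C=[CH:6][CH2:1][C:8](N)=[O:2]`, is a primary amide with a chain of four carbon atoms: C6-C1 is its new bond, C1 is a methylene group between the vinyl group and C8, and O2 is a carbonyl oxygen bound to C8 alone.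

Measured from the minimum at the reactant end of the path, the two barriers share one level, B3LYP-D3(BJ)/def2-SVP, which also gave geometries and harmonic frequencies; the gas counts as ideal, 1 atm, 298.15 K; in this class one molecule passes through the saddle point. From electronic to Gibbs free energy a barrier adds three changes: zero-point energy, thermal enthalpy, and entropy times minus the temperature. This step's barrier is 54.0 kcal/mol in electronic energy and 52.8 kcal/mol in free energy: a correction of -1.2 kcal/mol. 79 of this class's steps give a median correction of -1.8 kcal/mol; their middle four fifths span -3.5 kcal/mol to -0.3 kcal/mol; the step told here lies inside that range. To estimate a further step of this class, take 1.8 kcal/mol off its electronic barrier and expect to be within 1.7 kcal/mol, as for at least four in five counted steps. Checked on this step itself: 52.2 kcal/mol from the rule, 52.8 kcal/mol from the calculation, a distance of 0.6 kcal/mol, inside the margin.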